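`[H]/N=[c:9]1\o[cH:1][cH:8][nH:2]1`

Look at the four atoms in which everything happens: C9, C1, C8 and N2. At the saddle point these reacting atoms make up a ring of four. Now draw the starting material, `[H]/N=[c:9]1\o[cH:1][cH:8][nH:2]1`. What do you see? A five-membered ring in which C9 carries an exocyclic imine nitrogen and is held between an oxygen and N2, while C1 and C8 are the two ring carbons that bear one hydrogen each. C1 is bonded to the oxygen and C8 to N2.

Now draw the product, `[H]/N=[C:9]1\O[CH:1]1/[CH:8]=[N:2]/[H]`. Which bonds have to change to get there? N2-C9 breaks, and C9-C1 forms. The oxygen stays bonded to both C9 and C1, so the new bond closes a three-membered ring of C9, the oxygen and C1. What becomes of the other two atoms? They end up outside that small ring, as a side chain on C1. In the drawings C1-C8 drops to a single bond, and N2-C8 rises to a double bond, so N2 finishes as the nitrogen of a second imine group.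

That is the step as the structures tell it. What remains open is the price. How high is the barrier, and how far does that number depend on the level named beside it? You need a convention before any energy is quoted: energies are given in electronic energy at B3LYP-D3(BJ)/def2-SVP in the gas phase, unless something else is named, and a barrier is counted from the minimum at the reactant end of the path. The saddle point and the two minima were optimised there, and every other level is a single point on those same structures.

Begin with the geometry's own level, where the calculation gives a barrier of 89.7 kcal/mol in electronic energy above the minimum at the reactant end of the path at B3LYP-D3(BJ)/def2-SVP in the gas phase. What does the product end of the path cost? The computed answer is a 42.5 kcal/mol reaction energy in electronic energy between the minima at the two ends of the path at B3LYP-D3(BJ)/def2-SVP in the gas phase.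

Now turn to the second level on the same structures. You then find a barrier of 89.5 kcal/mol in electronic energy above the minimum at the reactant end of the path at B3LYP/def2-SVP//B3LYP-D3(BJ)/def2-SVP in the gas phase. As for what separates these two levels, at B3LYP-D3(BJ)/def2-SVP, in electronic energy, the D3(BJ) dispersion term moves the barrier, counted from the minimum at the reactant end of the path, by 0.2 kcal/mol, which counts as about the same. The two ends of the path are now separated by a 41.9 kcal/mol reaction energy in electronic energy between the minima at the two ends of the path at B3LYP/def2-SVP//B3LYP-D3(BJ)/def2-SVP in the gas phase.

One level is left. Here the single points yield a barrier of 90.7 kcal/mol in electronic energy above the minimum at the reactant end of the path at M06-2X/def2-TZVP//B3LYP-D3(BJ)/def2-SVP in the gas phase, and beside it stands a 40.2 kcal/mol reaction energy in electronic energy between the minima at the two ends of the path at M06-2X/def2-TZVP//B3LYP-D3(BJ)/def2-SVP in the gas phase. Which way does the barrier shift, and by how much? Set against B3LYP-D3(BJ)/def2-SVP, M06-2X/def2-TZVP//B3LYP-D3(BJ)/def2-SVP raises the barrier, counted from the minimum at the reactant end of the path, by 1.1 kcal/mol, both in electronic energy in the gas phase.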